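As drawn, the dipole `[CH:2]#[N+:9][O-:4]` has three atoms in its chain: C2 bears only a hydrogen, N9 carries the formal positive charge and O4 the formal negative one. Its partner `[CH2:6]=[CH:8]C(=O)C1CC1` has a terminal methylene carbon, C6, and an internal alkene carbon, C8, which is bonded directly to the carbonyl carbon of a ketone. The other side of that carbonyl carbon bears a cyclopropyl ring, which is not bonded to any reacting atom. In the product `O=C(C1CC1)[C@H:8]1[CH2:6][CH:2]=[N:9][O:4]1` two new bonds are found: C2-C6 forms and O4-C8 forms. C6-C8 drops to a single bond, C2-N9 drops to a double bond, and the acyl group stands on the ring carbon next to oxygen. The reacting atoms form a ring of five atoms at the transition state, and the path treated is the one with the ketone carbonyl group s-cis to the reacting C6-C8 double bond.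

The forecaster reasoned that the ketone would make the flow of electrons from dipole to alkene easy. The barrier should therefore lie below that of a plain alkene. The cyclopropyl ring was expected to matter hardly at all for the barrier. The forecaster thought that the s-cis arrangement would keep the enone conjugated, and that the small dipole would need little distortion. For the reaction energy, the forecaster argued that two pi bonds would be traded for two sigma bonds. This gain should be offset in part by the loss of enone conjugation.

A convention is needed once energies are quoted: the level is ωB97M-V/def2-TZVP//B3LYP-D3(BJ)/def2-SVP in the gas phase and the energies are given in electronic energy, unless something else is named; a barrier is counted from the separated molecules. For the height of the saddle point, the calculation gives a barrier in electronic energy above the separated molecules at ωB97M-V/def2-TZVP//B3LYP-D3(BJ)/def2-SVP in the gas phase that comes to 10.2 kcal/mol. On this quantity, the blind forecast of 11.0 kcal/mol for the barrier in electronic energy above the separated molecules at ωB97M-V/def2-TZVP//B3LYP-D3(BJ)/def2-SVP in the gas phase was 0.8 kcal/mol too high, which counts as a hit. The energy of the isoxazoline relative to its two components appears as a reaction energy in electronic energy between the separate, relaxed molecules of the two sides at ωB97M-V/def2-TZVP//B3LYP-D3(BJ)/def2-SVP in the gas phase that comes to -49.3 kcal/mol. The blind forecast of -43.0 kcal/mol for the reaction energy in electronic energy between the separate, relaxed molecules of the two sides at ωB97M-V/def2-TZVP//B3LYP-D3(BJ)/def2-SVP in the gas phase was 6.3 kcal/mol too high.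

The same saddle point carries other numbers when only the level is changed: with the saddle point and the minima on both sides kept as optimised at B3LYP-D3(BJ)/def2-SVP, the barrier in electronic energy above the separated molecules in the gas phase comes to 5.4 kcal/mol at B3LYP-D3(BJ)/def2-SVP, 9.1 kcal/mol at B3LYP/6-31G(d), 7.6 kcal/mol at B3LYP-D3(BJ)/def2-TZVP, 11.6 kcal/mol at ωB97X-D/def2-TZVP and 10.2 kcal/mol at ωB97M-V/def2-TZVP. Expressed as shifts, set against B3LYP-D3(BJ)/def2-SVP, B3LYP/6-31G(d)//B3LYP-D3(BJ)/def2-SVP raises the barrier, counted from the separated molecules, by 3.7 kcal/mol, both in electronic energy in the gas phase. With the triple-zeta basis and the same functional, set against B3LYP-D3(BJ)/def2-SVP, B3LYP-D3(BJ)/def2-TZVP//B3LYP-D3(BJ)/def2-SVP raises the barrier, counted from the separated molecules, by 2.2 kcal/mol, both in electronic energy in the gas phase. For the range-separated functional, set against B3LYP-D3(BJ)/def2-SVP, ωB97X-D/def2-TZVP//B3LYP-D3(BJ)/def2-SVP raises the barrier, counted from the separated molecules, by 6.2 kcal/mol, both in electronic energy in the gas phase.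

The medium is the remaining variable that was examined. For toluene, going from the gas phase to a conductor-like polarizable continuum model of toluene at B3LYP-D3(BJ)/def2-SVP, in electronic energy, moves the barrier, counted from the separated molecules, by 0.7 kcal/mol, which counts as about the same, and going from the gas phase to the SMD (solvation model based on density) continuum model of toluene at B3LYP-D3(BJ)/def2-SVP, in electronic energy, moves the barrier, counted from the separated molecules, by 0.5 kcal/mol, which counts as about the same. For acetonitrile, going from the gas phase to a conductor-like polarizable continuum model of acetonitrile at B3LYP-D3(BJ)/def2-SVP, in electronic energy, raises the barrier, counted from the separated molecules, by 1.3 kcal/mol, whereas going from the gas phase to the SMD (solvation model based on density) continuum model of acetonitrile at B3LYP-D3(BJ)/def2-SVP, in electronic energy, moves the barrier, counted from the separated molecules, by 0.5 kcal/mol, which counts as about the same.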